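The ring in `O=[N+]([O-])[C@@H:5]1[CH:9]=[CH:6][CH2:2][S:1]1(=O)=O` carries a nitro group on C5, and C5 also bears one hydrogen and is bonded to S1 and C9. S1 holds two doubly bonded oxygens and stands between C5 and C2. C2 is a methylene carbon joined to S1 and C6. C6 and C9 are the two carbons of the ring's double bond, each with one hydrogen. The ring has five members: S1, C5, C9, C6 and C2. As drawn, C5 is a stereocentre.

What stands on the other side of the arrow? The products are `O=[N+]([O-])/[CH:5]=[CH:9]/[CH:6]=[CH2:2]` and `O=[S:1]=O`.

As drawn, from left to right, this step is a cheletropic loss of sulfur dioxide from a 3-sulfolene to a diene.

Which bonds to sulfur change? C5-S1 breaks and C2-S1 breaks, in the same step. S1 keeps both of its oxygens and ends up bonded to no carbon.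

And which bonds between carbons change? C5-C9 rises to a double bond. C6-C2 rises to a double bond. C9-C6 drops to a single bond.

What is new in the organic product? The ring is gone, and an open chain of four carbons takes its place, with two double bonds joined through C9-C6. C5 now bears the nitro group on a double bond and is no stereocentre, and that double bond is drawn trans. C2 is a methylene end. No hydrogen changes its carbon, and the nitro group stays on C5.

On geometries from B3LYP-D3(BJ)/def2-SVP throughout: electronic energies in the gas phase, with barriers from the reactant at its lowest located minimum.

Between B3LYP/def2-SVP and B3LYP-D3(BJ)/def2-SVP this step's barrier moves by +1.5 kcal/mol: from 15.8 kcal/mol to 17.3 kcal/mol.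

Of its class 477 steps are computed alike: for them that move has a median of 0.0 kcal/mol, and eight of ten lie between -1.0 kcal/mol and +1.1 kcal/mol: this step lies over the upper end of that span.

The class's median move, 0.0 kcal/mol, is small: what counts on a next step of this class computed alike is the allowance: the barrier at B3LYP/def2-SVP with the median added came within 1.1 kcal/mol of the barrier at B3LYP-D3(BJ)/def2-SVP in eight of ten or more of these steps.

For this step the sum did not come within the allowance: 15.8 kcal/mol, 1.5 kcal/mol from its barrier at B3LYP-D3(BJ)/def2-SVP. B3LYP-D3(BJ)/def2-SVP puts this step's barrier too low: on the same geometries ωB97M-V/def2-TZVP gives 30.7 kcal/mol.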